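Which groups sit on or next to the reacting atoms? The reactant is `Clc1ccccc1/[CH:8]=[CH:2]\[CH2:6][N:9]=[N+:7]=[N-:5]`. A chlorophenyl ring stands on C8, with its chlorine ortho to the ring carbon bonded to C8. C8 is doubly bonded to C2, and that double bond is drawn cis. C6 is a methylene carbon, and N9 joins the azide group to it. The chain of three nitrogens runs N9, N7, N5, with the formal positive charge on N7 and the formal negative charge on N5.

What stands on the other side? The product is `Clc1ccccc1[C@@H:8]([N:5]=[N+:7]=[N-:9])[CH:2]=[CH2:6]`, an isomer of the reactant, with one molecule on each side. Its azide group stands on C8, the carbon that bears the chlorophenyl ring, and C2 and C6 make up a terminal vinyl group.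

The step drawn here, read from left to right, is a [3,3]-sigmatropic shift of an allylic azide (Winstein rearrangement).

Which bonds are new and which are gone? N5-C8 forms, and N9-C6 breaks. C2-C8 drops to a single bond, and C6-C2 rises to a double bond.

What do the end atoms of the chain and C8 look like in the product? N5, the terminal nitrogen of the reactant, is the nitrogen bonded to carbon. N9 is the terminal nitrogen and bears the formal negative charge. C8 is a stereocentre, drawn as a single enantiomer.

Each reaction energy is the difference between the reactant and the product, each at its lowest located minimum: what the product side has, less what the reactant side has; in this class one molecule becomes another; the level is B3LYP-D3(BJ)/def2-SVP in the gas phase, for geometries and harmonic frequencies too.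

This step's reaction energy is 2.4 kcal/mol in electronic energy and 1.5 kcal/mol with zero-point energy: a correction of -0.9 kcal/mol.

With the count of molecules unchanged no vibration is won from free motion or lost to it; each vibration holds zero-point energy even at absolute zero, and the correction comes from how stiff the vibrations are on either side.

Across all classes, over 14,077 computed steps in which one molecule becomes another (none larger than 26 non-hydrogen atoms), around a median of 0.0 kcal/mol, four in five of the corrections lie from -0.9 kcal/mol to +1.8 kcal/mol; without a class to go by, the estimate is the electronic reaction energy itself, give or take 1.8 kcal/mol.

Within the class, over 108 counted steps, the correction has its median at -0.5 kcal/mol; -0.9 kcal/mol to -0.3 kcal/mol holds four of five; this step's own correction lies at the lower end of that range.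

The finer rule puts the reaction energy with zero-point energy of a further step of the class at its electronic reaction energy less 0.5 kcal/mol, margin 0.4 kcal/mol, as far as that range reaches from the median; it is the correction's spread that the margin measures: how accurate the reaction energy is at this level is another matter.

This step by the coarser rule: 2.4 kcal/mol unchanged, against 1.5 kcal/mol from the calculation, a gap of 0.9 kcal/mol, inside that rule's margin of 1.8 kcal/mol.

With the class known, 2.4 kcal/mol less 0.5 kcal/mol comes to 1.9 kcal/mol, which leaves 0.4 kcal/mol to the computed 1.5 kcal/mol, inside the class's margin of 0.4 kcal/mol; on this step the class's rule is the closer of the two.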